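The forecaster could see the two reactants, `O[CH2:4][CH:3]=[O:10]` and `C[CH2:9][CH2:8][OH:5]`, the three products, `O/[CH:4]=[CH:3]\[OH:10]`, `[O:5]=[CH2:8]` and `C[CH3:9]`, and the list of bonds that change. It could see no energy, no distance and no bond order of the saddle point.

The drawn structures already say what has to happen. H4-C9 and O10-H5 are the two new bonds. C4-H4, O5-H5 and C8-C9 are the three bonds that are lost. C4-C3 rises to a double bond, C3-O10 drops to a single bond, and C8-O5 rises to a double bond. The reacting atoms form a ring of eight at the transition state, and two molecules become three.

The forecaster reasoned that cleaving a saturated carbon-carbon bond jointly with two hydrogen transfers should be costly in itself. It thought that handing H4 to a saturated carbon would be poorly assisted, since C9 was thought to offer nothing to draw the hydrogen in. The forecaster judged that the products would give scant thermodynamic help, and it held that the enediol should lie above the aldehyde. The forecaster assumed that the hydroxyl group on C4 and an easy proton transfer between the two oxygens could offset only a small part of that cost. On the barrier it therefore expected a very high value. The forecaster argued that the carbon-carbon bond should be largely gone while the hydrogen transfers were still incomplete, and it expected a late transition state for that reason. It guessed that C4-H4 would be considerably stretched, and it pictured H5 between the two oxygens with O5-H5 expected to be clearly extended.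

The geometry of the saddle point comes first. The calculation gives 1.40 Å for H4-C9 and 1.46 Å for O10-H5 and 1.51 Å for C4-H4 and 1.04 Å for O5-H5 and 2.10 Å for C8-C9 at the transition state. For what lies behind these distances a convention is needed: the charges are IAO charges and the bond orders are of Wiberg's kind, in the IAO basis, at B3LYP-D3(BJ)/def2-SVP on the data set's geometries. The calculation gives a C4-H4 bond order of 0.37 at the transition state, an O5-H5 bond order of 0.62 and a C8-C9 bond order of 0.42. For the two new bonds, the bond order of O10-H5 at the transition state, 0.24, is smaller than that of H4-C9, 0.43. On how far the carbon-bound changes have come: C4-H4 has made 59% of its change in bond order at the transition state, and C8-C9 has made 58% of its change in bond order. On the oxygen side, O5-H5 has made 29% of its change in bond order, and O10-H5 has made 27% of its change in bond order. Between the two sets, C8-C9 is further along than O5-H5 at the transition state, and C4-H4 is further along than O10-H5 at the transition state. Over all five, the several forming and breaking bonds have made 44% of their change in bond order on average at the transition state. The charges at the carbon that receives H4 and at the hydrogen itself are given as a charge of -0.37 e on C9 and a charge of 0.18 e on H4.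

The energies need their convention as well: the level is B3LYP-D3/TZVP in the gas phase and the energies are given in electronic energy, unless something else is named; a barrier is counted from the separate reactants, each as the data set optimised it on its own. The energies are the RGD1 data set's own, at B3LYP-D3/TZVP; the set assigned the saddle point to this reaction with a trained classifier and reports no path followed from it at a DFT level; bond orders and charges are ours, at B3LYP-D3(BJ)/def2-SVP on the data set's geometries. What is shown, then, is one saddle point and the two sides assigned to it. The calculation gives a barrier of 76.1 kcal/mol in electronic energy at B3LYP-D3/TZVP in the gas phase (above the separate reactants, each as the data set optimised it on its own). Between the two sides it gives a reaction energy of 27.4 kcal/mol in electronic energy at B3LYP-D3/TZVP in the gas phase (between the molecules of the two sides, each as the data set optimised it on its own). For the back reaction it gives a 48.7 kcal/mol reverse barrier in electronic energy at B3LYP-D3/TZVP in the gas phase (above the separate products, each as the data set optimised it on its own).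

The verdicts can now be taken item by item. On the height of the barrier, the blind forecast of 75.0 kcal/mol for the barrier in electronic energy at B3LYP-D3/TZVP in the gas phase (above the separate reactants, each as the data set optimised it on its own) came out 1.1 kcal/mol too low, which counts as a hit. On the character of the saddle point, the blind forecast that the transition state would be late does not hold: the saddle point is central. On the carbon-hydrogen distance, the blind forecast of 1.45 Å for C4-H4 at the transition state came out 0.06 Å too short, which counts as a hit. On the oxygen-hydrogen distance, the forecast of 1.20 Å for O5-H5 came out 0.16 Å too long.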